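Take the reaction as drawn, and look at what surrounds the atoms that react: `Clc1ccc[n:7]c1.[CH2:4]1[O:6][O:5]1>>Clc1ccc[n+:7]([O-:6])c1.[CH2:4]=[O:5]`. The step drawn here, read from left to right, is an oxidation of a pyridine at nitrogen to its N-oxide by a dioxirane.

What sits at the nitrogen? N7 is a ring atom of the pyridine, it carries neither a hydrogen nor a substituent, and its two ring neighbours are carbons with one hydrogen each. The chlorine stands on neither of them: you find it on the ring carbon bonded to one of those neighbours.

And the other molecule? It is a three-membered ring of C4, O5 and O6. C4 is a methylene carbon with two hydrogens and no substituent, and O5 and O6 are bonded to each other as well as to C4. Neither oxygen carries anything beyond its two ring bonds.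

Which bonds change? O6 is the atom that changes partners: N7-O6 forms, while O6-O5 and O6-C4 break, and the three-membered ring opens. What is new on the right? N7 now bears a formal plus charge and O6 a formal minus charge, with N7 as the sole neighbour of O6. O5-C4 rises to a double bond, and you have formaldehyde.

B3LYP-D3(BJ)/def2-SVP for energies, geometries and harmonic frequencies alike, ideal gases at 298.15 K and 1 atm each; in this class two molecules meet at the saddle point, and barriers count from the separated molecules. Zero-point energy, thermal enthalpy and entropy all change on the way up; the first two changes, and minus the temperature times the third, make the electronic barrier a free energy of activation. This step's barrier: 12.2 kcal/mol in electronic energy, 22.4 kcal/mol in free energy; the correction is +10.2 kcal/mol. Two molecules become one unit at the saddle point, so free motion turns into vibration: the entropy term alone comes to +10.4 kcal/mol. In the 33 steps counted for this class the median correction is +11.9 kcal/mol, four in five from +9.9 kcal/mol to +12.5 kcal/mol; this step's correction lies inside that range. The rule to carry over: electronic barrier plus 11.9 kcal/mol gives the barrier in free energy, within 2.0 kcal/mol for at least four in five counted steps. On this step the rule predicts 24.1 kcal/mol, the calculation finds 22.4 kcal/mol, 1.7 kcal/mol away, inside the margin.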